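Let us put the whole reaction on the board and read it slowly: `C[N:5]=[N+:8]=[N-:4].C/[CH:6]=[CH:2]/C1CCCC1>>C[N:5]1[N:8]=[N:4][C@H:6](C)[C@H:2]1C1CCCC1`. A methyl group sits on N5, which stands at one end of the azide chain, with N4 at the other end and N8 in the middle. N8 carries the formal positive charge and N4 the formal negative one. On the alkene, C6 bears a methyl group and C2 bears the cyclopentyl ring, and each of these two carbons carries one hydrogen. The step drawn here, read from left to right, is a 1,3-dipolar cycloaddition of an azide to an alkene.

Reading across the arrow, two bonds form: N5-C2 and N4-C6. C2-C6 drops to a single bond, and N5-N8 drops to a single bond as well. The product as drawn holds a new ring of five atoms. In that ring, C2 with its cyclopentyl group stands next to N5 with its methyl group, and C6 with its methyl group stands next to N4. N8 sits between N5 and N4. The alkene as drawn has its two groups trans across C2-C6, and the product is drawn with stereocentres at C2 and C6.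

Before we walk along the path, we agree on our terms: energies are given in electronic energy at B3LYP-D3(BJ)/def2-SVP in the gas phase and a barrier is counted from the complex of the two partners, unless something else is named. In the same spirit, by bond order is meant the Wiberg bond order in the IAO basis, by charge the IAO charge.

Now we walk the path from the reactant end, and the pairs to look at are N5 with C2 and N4 with C6: the point at 24% of the stretch of the path in which the bonds change has an electronic energy at B3LYP-D3(BJ)/def2-SVP in the gas phase of 17.1 kcal/mol above the complex of the two partners, with 2.36 Å for N5-C2 (bond order 0.14), 2.35 Å for N4-C6 (0.16).

Where does the transition state lie? The transition state is reached at 42% of the stretch of the path in which the bonds change. How far have the two forming bonds come there? The two forming bonds have made 34% of their change in bond order at the transition state, on average: by that measure (under 40% early, over 60% late) it is early; where it lies on the way, in per cent of the stretch, is another measure. How high does the path stand at that point? The calculation arrives at a barrier that comes to 19.8 kcal/mol above the complex of the two partners, in electronic energy at B3LYP-D3(BJ)/def2-SVP in the gas phase. Beside it stands a barrier that comes to 24.2 kcal/mol above the complex of the two partners, in electronic energy at ωB97M-V/def2-TZVP//B3LYP-D3(BJ)/def2-SVP in the gas phase. The path runs in one stage.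

Beyond the transition state we look at N5, C2, N4 and C6 again: the point at 96% of the stretch of the path in which the bonds change has an electronic energy at B3LYP-D3(BJ)/def2-SVP in the gas phase of 10.9 kcal/mol below the complex of the two partners, with 1.64 Å for N5-C2 (bond order 0.87), 1.54 Å for N4-C6 (0.94). From the point at 96% of that stretch the energy has 13.0 kcal/mol yet to fall to the minimum at the product end of the path. For the whole step we have a reaction energy of -23.9 kcal/mol between the minima at the two ends of the path, in electronic energy at B3LYP-D3(BJ)/def2-SVP in the gas phase.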